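What has to be made and broken on the way across `FC(F)(F)[C:7]#[N+:9][O-:5].C[C:2](C)=[N:1]CC#N>>C[C:2]1(C)[O:5][N:9]=[C:7](C(F)(F)F)[N:1]1CC#N`?

The bonds to make are C7-N1 and O5-C2. The step drawn here, read from left to right, is a 1,3-dipolar cycloaddition of a nitrile oxide to an imine. On the breaking side, C7-N9 is triple on the left and double on the right, and N1-C2 drops to a single bond; each of these two keeps its atoms joined.

Take the left side. The nitrile oxide `[O-:5][N+:9]#[C:7]C(F)(F)F` offers a chain of three reacting atoms, C7, N9 and O5, with a formal positive charge on N9 and a formal negative charge on O5. C7 carries the trifluoromethyl group. The imine `C[C:2](C)=[N:1]CC#N` brings its double bond between C2 and N1. C2 carries two methyl groups, and N1 carries a methylene that leads on to a cyano group.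

On the right stands one molecule, `C[C:2]1(C)[O:5][N:9]=[C:7](C(F)(F)F)[N:1]1CC#N`, with a ring of five atoms: C2, O5, N9, C7 and N1. Four of its five ring bonds are single, the one between O5 and N9 among them. It has no formal charges.

The geometries come from B3LYP-D3(BJ)/def2-SVP and stay the same at both levels; by reaction energy is meant the difference between the separate, relaxed molecules of the two sides; all energies are electronic energies in the gas phase. For this step the calculation gives a reaction energy of -45.4 kcal/mol at B3LYP-D3(BJ)/def2-SVP and of -49.0 kcal/mol at ωB97M-V/def2-TZVP; the shift is -3.6 kcal/mol. Over 74 counted steps of this class, the shift has its median at -4.7 kcal/mol; -6.1 kcal/mol to -3.9 kcal/mol holds eight of ten; this step is among those counted and lies over that span. Given a further step of the class, the reaction energy at ωB97M-V/def2-TZVP is estimated as the one at B3LYP-D3(BJ)/def2-SVP less 4.7 kcal/mol; the margin is 1.4 kcal/mol (how far the span above reaches from its median); it is the shift's spread that the margin measures: how near either level comes to the true value is another matter. For this step the rule yields -45.4 kcal/mol less 4.7 kcal/mol, that is -50.1 kcal/mol; the calculation at ωB97M-V/def2-TZVP has -49.0 kcal/mol, 1.1 kcal/mol away, inside the margin; a step beyond the span's end nearer the median can still lie inside the margin, which is the span's longer side.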